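`Brc1ccc(/[CH:3]=[S+:8]/[O-:5])cc1.FC(F)(F)[C:2]#[CH:9]`

Look at the ring of five atoms in which the bonds change: C3, S8 and O5 come from one partner, C2 and C9 from the other. The reaction as drawn is `Brc1ccc(/[CH:3]=[S+:8]/[O-:5])cc1.FC(F)(F)[C:2]#[CH:9]>>FC(F)(F)[C:2]1=[CH:9][C@@H:3](c2ccc(Br)cc2)[S:8][O:5]1`. As drawn, from left to right, this step is a 1,3-dipolar cycloaddition of a sulfine (a thiocarbonyl oxide) to an alkyne.

In the sulfine `[O-:5]/[S+:8]=[CH:3]/c1ccc(Br)cc1`, C3 carries a hydrogen and the bromophenyl group and is double-bonded to S8, and S8 carries O5; S8 has the formal positive charge and O5 the formal negative one. In the alkyne `[CH:9]#[C:2]C(F)(F)F`, C2 carries the trifluoromethyl group and C9 carries a hydrogen, with a triple bond between them. The two ends of the alkyne differ, and the drawing pairs C3 with C9 and O5 with C2. Those are the two bonds that form, C3-C9 and O5-C2. C3-S8 drops to a single bond, and C9-C2, triple in the alkyne, is double in the product `FC(F)(F)[C:2]1=[CH:9][C@@H:3](c2ccc(Br)cc2)[S:8][O:5]1`. S8 and O5 stay joined, now as ring neighbours, and the drawn product has no formal charges left. Its five-membered ring runs C2, C9, C3, S8, O5, and C3 is now a stereocentre with four different groups on it. The bromine and the fluorines are untouched in the drawing.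

Barriers are counted from the complex of the two partners; unless something else is named they are given in electronic energy, in the gas phase, at B3LYP-D3(BJ)/def2-SVP. Bond orders are Wiberg bond orders in the IAO basis and charges are IAO charges.

The pairs to watch along the path are C3 with C9 and O5 with C2: at 2% of the stretch of the path in which the bonds change the electronic energy at B3LYP-D3(BJ)/def2-SVP in the gas phase is 6.0 kcal/mol above the complex of the two partners, with C3-C9 at 2.64 Å (bond order 0.06), O5-C2 at 2.48 Å (0.07). Where does the transition state lie? The transition state comes at 39% of the stretch of the path in which the bonds change. How far have the bond changes come at that point? Judged by how far the bond changes have come at the transition state, 29% on average (under 40% early, over 60% late), the transition state is early; the per cent of the stretch says where it lies on the way, which is another measure. How high is the barrier at that point? The calculation gives a 13.0 kcal/mol barrier in electronic energy above the complex of the two partners at B3LYP-D3(BJ)/def2-SVP in the gas phase. Beside it stands a 19.7 kcal/mol barrier in electronic energy above the complex of the two partners at ωB97M-V/def2-TZVP//B3LYP-D3(BJ)/def2-SVP in the gas phase. The path has a single stage.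

Back to C3-C9 and O5-C2, the two new bonds in the ring: at 51% of the stretch of the path in which the bonds change the electronic energy at B3LYP-D3(BJ)/def2-SVP in the gas phase is 10.3 kcal/mol above the complex of the two partners, with C3-C9 at 2.11 Å (bond order 0.51), O5-C2 at 1.96 Å (0.48). At 51% of that stretch the path is not yet at its end: the energy there lies 71.3 kcal/mol above the minimum at the product end of the path. For the whole step the calculation gives a reaction energy of -61.0 kcal/mol in electronic energy between the minima at the two ends of the path at B3LYP-D3(BJ)/def2-SVP in the gas phase. Oxidised sulfur needs a larger basis than def2-SVP. This step's reaction energy is better taken from ωB97M-V/def2-TZVP, which on the same geometries gives -53.6 kcal/mol.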